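`Cn1c[n:6][cH:1]c1`

Two bonds have to change in this step: C1-H1 breaks and N6-H1 forms. The reactant `Cn1c[n:6][cH:1]c1` is a five-membered ring with two nitrogen atoms. One nitrogen carries a methyl group. N6 carries no substituent and sits directly beside C1 in the ring. H1 is bonded to C1 at the start and to N6 in the product `Cn1c[c-:1][nH:6][cH+]1`, which is drawn with a negative formal charge on C1 and a positive formal charge on the carbon between the two nitrogen atoms. C1 and N6 are neighbours, so the migrating hydrogen and these two atoms make up a ring of three atoms at the transition state. The whole event is written as `Cn1c[n:6][cH:1]c1>>Cn1c[c-:1][nH:6][cH+]1`.

Several things are open. How long are the two bonds to H1 near the start of the stretch in which they change, and what is the energy there? Where on that stretch does the transition state lie? Do the bonds change in one stage or in several? How high is the barrier, and where does the energy stand once H1 has arrived on N6?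

Two conventions come before any number. For the bonding, charges are IAO charges and bond orders are Wiberg bond orders in the IAO basis. For the energies, energies are given in electronic energy at B3LYP-D3(BJ)/def2-SVP in the gas phase, unless something else is named, and a barrier is counted from the minimum at the reactant end of the path.

The place to look at near the reactant end is H1 and its distances to the two ring atoms. According to the calculation, 13% into the stretch of the path in which the bonds change, the electronic energy at B3LYP-D3(BJ)/def2-SVP in the gas phase stands at 63.1 kcal/mol above the minimum at the reactant end of the path; N6-H1 is 1.50 Å long (bond order 0.08), C1-H1 is 1.15 Å long (0.83).

The next thing to ask is how the two changes are distributed over the path. According to the calculation, along the path the bonds change in one stage. For the bond that is given up, C1-H1 reaches half of its change at 47% of the stretch of the path in which the bonds change. For the new bond, N6-H1 reaches half of its change at 51% of that stretch.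

Then comes the location of the top of the path. The calculation finds that the transition state lies at 55% of that stretch, and judged by how far the bond changes have come, the transition state is central.

The height of that top is the next quantity to ask for. The calculation gives a barrier of 87.6 kcal/mol in electronic energy above the minimum at the reactant end of the path at B3LYP-D3(BJ)/def2-SVP in the gas phase. On the same geometries, the second method gives a barrier of 86.6 kcal/mol in electronic energy above the minimum at the reactant end of the path at ωB97M-V/def2-TZVP//B3LYP-D3(BJ)/def2-SVP in the gas phase.

What remains is the product end, where the points of interest are the bond from N6 to H1, the distance between H1 and the carbon it has left, and the energy of the charge-separated structure. There the calculation shows that 99% into the stretch of the path in which the bonds change, the electronic energy at B3LYP-D3(BJ)/def2-SVP in the gas phase stands at 69.6 kcal/mol above the minimum at the reactant end of the path; N6-H1 is 1.03 Å long (bond order 0.83), C1-H1 is 1.76 Å long (0.04).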